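`Cl[C:7]#[N+:5][O-:3].C=CC(=O)[CH:9]=[CH2:1]>>C=CC(=O)[C@H:9]1[O:3][N:5]=[C:7](Cl)[CH2:1]1`

`[CH:7]#[N+:5][O-:3].C=CC(=O)[CH:9]=[CH2:1]>>C=CC(=O)[C@H:9]1[O:3][N:5]=[CH:7][CH2:1]1`

The pair shown is made of two reactions of a single class: from left to right as drawn, a 1,3-dipolar cycloaddition of a nitrile oxide to an alkene each time.

The single change between the two structures is the group on C7: a chlorine atom in the chloro member, a hydrogen atom in the hydrogen member. On the left-hand side of each reaction stand two separate molecules. One is the nitrile oxide, an open chain of C7, N5 and O3, with C7 triple-bonded to N5, a formal positive charge on N5 and a formal negative charge on O3. The other, the same in both members, is a ketone with a vinyl group on each side of its carbonyl; C1 and C9 are the two carbons of one of those vinyl groups. On the right-hand side stands one molecule, with a ring of five atoms: O3, N5, C7, C1 and C9. In both members the right-hand side has two bonds that the left-hand side has not: C7-C1 and O3-C9. No bond is gone outright. C1-C9 drops to a single bond; C7-N5, triple on the left, is double on the right; the formal charges on N5 and O3 are gone. The changed group sits directly on C7, an atom whose bonds change, on both sides: on the left at the carbon end of the nitrile oxide, on the right on the ring carbon between N5 and C1.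

The same structures, those optimised at B3LYP-D3(BJ)/def2-SVP, are used at both levels; gas phase and electronic energy are common to the four reaction energies; lower means further towards the negative; at 1.0 kcal/mol or less apart, two reaction energies are too close to call; right-hand side less left-hand side, taken between the separate, relaxed molecules of the two sides: that is either member's reaction energy.

At M06-2X/def2-TZVP, -56.6 kcal/mol is computed as the reaction energy of the chloro member, -46.3 kcal/mol as that of the hydrogen member; the two differ by 10.3 kcal/mol, with the chloro member the lower.

For the reaction energy at ωB97M-V/def2-TZVP the calculation returns -60.6 kcal/mol for the chloro member and -49.0 kcal/mol for the hydrogen member: the chloro member is lower in reaction energy by 11.6 kcal/mol.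

The difference, the hydrogen member's reaction energy less the chloro member's, is itself a reaction energy: that of a formal exchange, the hydrogen member's reaction run forwards and the chloro member's run backwards.

From M06-2X/def2-TZVP to ωB97M-V/def2-TZVP, -4.0 kcal/mol is the shift of the chloro member's reaction energy and -2.7 kcal/mol that of the hydrogen member's: the difference goes from +10.3 kcal/mol to +11.6 kcal/mol, a change of 1.3 kcal/mol.

Within the class (865 counted pairs from 961 reactions), a pair's difference changes by a median of 0.3 kcal/mol, against 4.3 kcal/mol for a reaction energy alone, both as sizes; in eight pairs out of ten the change is 0.7 kcal/mol or less; a lower member is named at M06-2X/def2-TZVP in 595 pairs; at ωB97M-V/def2-TZVP that member stays lower in 561, gives way in none, and the call is too close in 34; this pair was itself counted.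

If the pair is a new one of this class, no correction is applied: the difference at M06-2X/def2-TZVP is taken over at ωB97M-V/def2-TZVP, and eight times out of ten that misses by 0.7 kcal/mol or less; the ranking is kept in 561 of 595 ranked pairs; one reaction energy alone shifts by 4.3 kcal/mol in the median, at least double the 0.3 kcal/mol of a difference; the counts compare one setting with the other and give no verdict on either level.

In this pair the difference changes by 1.3 kcal/mol, outside the rule's 0.7 kcal/mol; and the chloro member keeps the lower reaction energy from M06-2X/def2-TZVP to ωB97M-V/def2-TZVP.

How often such an estimate holds was counted on some computed cases of the class; for further cases it may hold less often.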